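Start with what you can read off the drawing, and here is the whole reaction: `C/[CH:4]=[N:7]/[CH:5](C)N.[H]/[N:9]=[CH:3]/C>>C[CH:3]([NH2:9])[CH:4](C)/[N:7]=[C:5](\C)N`. What sits on the reacting atoms? In the first molecule, C4 carries a methyl group and a hydrogen and is double-bonded to N7. N7 is joined to C5, and C5 holds a methyl group, an amino group and the hydrogen H5. In the partner, C3 carries a methyl group and a hydrogen, and N9 carries one hydrogen.

What has to change? C4-C3 forms, N9-H5 forms and C5-H5 breaks. C3-N9 drops to a single bond, C4-N7 drops to a single bond and C5-N7 rises to a double bond. All of that belongs to one step, and at its saddle point the reacting atoms form a ring of six atoms: C3, C4, N7, C5, H5 and N9.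

Where was that saddle point found? It was optimised, with the minima on both sides, at B3LYP-D3(BJ)/def2-SVP in gas phase, and every other level you meet here is a single point on those geometries. So two questions are open. How high is the barrier at the geometry's own level, and what do the other levels give?

You need one convention before any number: unless something else is named, an energy here is an electronic energy at B3LYP-D3(BJ)/def2-SVP in the gas phase, and a barrier is counted from the separated molecules. The calculation gives this step a barrier of 22.8 kcal/mol in electronic energy above the separated molecules at B3LYP-D3(BJ)/def2-SVP in the gas phase.

Now the other levels in turn. What does the next one give? The step carries a barrier of 30.9 kcal/mol in electronic energy above the separated molecules at B3LYP/def2-SVP//B3LYP-D3(BJ)/def2-SVP in the gas phase. And the last of the three? There you find a barrier of 31.4 kcal/mol in electronic energy above the separated molecules at M06-2X/def2-TZVP//B3LYP-D3(BJ)/def2-SVP in the gas phase.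

How far does each of these stand from the geometry's own level? Take them in the same order: set against B3LYP-D3(BJ)/def2-SVP, B3LYP/def2-SVP//B3LYP-D3(BJ)/def2-SVP raises the barrier, counted from the separated molecules, by 8.1 kcal/mol, both in electronic energy in the gas phase. And for the last level, set against B3LYP-D3(BJ)/def2-SVP, M06-2X/def2-TZVP//B3LYP-D3(BJ)/def2-SVP raises the barrier, counted from the separated molecules, by 8.6 kcal/mol, both in electronic energy in the gas phase.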